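Look at the structures as drawn, and take the groups around the reacting atoms one at a time. `C[Si](C)(C)[C:6](=[CH2:1])[CH-:5][N+:8](C)=[CH2:2]>>C[Si](C)(C)[C:6]1=[CH:5][N:8](C)[CH2:2][CH2:1]1` On the left, C6 carries the trimethylsilyl group and is double-bonded to the methylene end C1. Its third neighbour is C5, a carbon with one hydrogen and the formal negative charge. C5 is joined to N8, which holds a methyl group, the formal positive charge and a double bond to the second methylene end, C2.

As drawn, from left to right, this step is a 1,5-electrocyclisation of a C-vinyl azomethine ylide.

What has to change? C2-C1 forms, and a five-membered ring closes through C1, C2, N8, C5 and C6. In the drawing, C5-C6 rises to a double bond. N8-C2 drops to a single bond, and so does C6-C1. The silyl group stays on C6 in the product, which is now a ring with a methyl group on N8.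

So what do you want to know? How high is the barrier for this closure? From where do you count it? How far does the number move when you change the method of calculation or the surroundings?

You need a convention before any height means anything: energies are given in electronic energy at ωB97M-V/def2-TZVP//B3LYP-D3(BJ)/def2-SVP in the gas phase, unless something else is named, and a barrier is counted from the reactant at its lowest located minimum. The climb to the saddle point comes out as a barrier of 7.5 kcal/mol in electronic energy above the reactant at its lowest located minimum at ωB97M-V/def2-TZVP//B3LYP-D3(BJ)/def2-SVP in the gas phase.

Now, where does that count begin? The left side is one molecule, with one reactant to count from. And if you start at the end of the path itself? Then you have a barrier of 7.5 kcal/mol in electronic energy above the minimum at the reactant end of the path at ωB97M-V/def2-TZVP//B3LYP-D3(BJ)/def2-SVP in the gas phase.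

Next, keep the geometries and change the method. The barrier in electronic energy above the reactant at its lowest located minimum in the gas phase, always with the saddle point and the minima on both sides as optimised at B3LYP-D3(BJ)/def2-SVP, comes to 8.2 kcal/mol at B3LYP-D3(BJ)/def2-SVP, 8.9 kcal/mol at B3LYP-D3(BJ)/def2-TZVP, 8.3 kcal/mol at M06-2X/6-311+G(d,p), 8.0 kcal/mol at ωB97X-D/6-311+G(d,p) and 7.5 kcal/mol at ωB97M-V/def2-TZVP.

How does each of these compare with the method that made the geometries? Keep the functional and change the basis, and you get this: going from B3LYP-D3(BJ)/def2-SVP to B3LYP-D3(BJ)/def2-TZVP//B3LYP-D3(BJ)/def2-SVP, in electronic energy in the gas phase, moves the barrier, counted from the reactant at its lowest located minimum, by 0.7 kcal/mol, which counts as about the same. Change the functional as well, and there are two cases to look at. Going from B3LYP-D3(BJ)/def2-SVP to M06-2X/6-311+G(d,p)//B3LYP-D3(BJ)/def2-SVP, in electronic energy in the gas phase, moves the barrier, counted from the reactant at its lowest located minimum, by 0.1 kcal/mol, which counts as about the same. Then, going from B3LYP-D3(BJ)/def2-SVP to ωB97X-D/6-311+G(d,p)//B3LYP-D3(BJ)/def2-SVP, in electronic energy in the gas phase, moves the barrier, counted from the reactant at its lowest located minimum, by 0.2 kcal/mol, which counts as about the same.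

What about the surroundings? Four continuum treatments remain, one at a time. Going from the gas phase to a conductor-like polarizable continuum model of acetonitrile at B3LYP-D3(BJ)/def2-SVP, in electronic energy, moves the barrier, counted from the reactant at its lowest located minimum, by 0.6 kcal/mol, which counts as about the same. Next, going from the gas phase to the SMD (solvation model based on density) continuum model of acetonitrile at B3LYP-D3(BJ)/def2-SVP, in electronic energy, moves the barrier, counted from the reactant at its lowest located minimum, by 0.0 kcal/mol, which counts as about the same. Going from the gas phase to a conductor-like polarizable continuum model of toluene at B3LYP-D3(BJ)/def2-SVP, in electronic energy, moves the barrier, counted from the reactant at its lowest located minimum, by 0.3 kcal/mol, which counts as about the same. Then, going from the gas phase to the SMD (solvation model based on density) continuum model of toluene at B3LYP-D3(BJ)/def2-SVP, in electronic energy, moves the barrier, counted from the reactant at its lowest located minimum, by 0.2 kcal/mol, which counts as about the same.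

And where does the step lead? It ends at the ring, `CN1C=C([Si](C)(C)C)CC1`.

The calculation reaches a reaction energy in electronic energy between the minima at the two ends of the path at B3LYP-D3(BJ)/def2-SVP in the gas phase that comes to -42.4 kcal/mol.

The step has a reaction energy in electronic energy between the minima at the two ends of the path at ωB97M-V/def2-TZVP//B3LYP-D3(BJ)/def2-SVP in the gas phase that comes to -48.9 kcal/mol.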